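`CC[C:2]#[N+:1][CH-:8][C:3]1=[C:7]([CH3:9])CCC1`

Let us start at the whiteboard with what the drawing gives us. C2 carries an ethyl group and is triply bonded to N1, which bears the formal positive charge. N1 is joined to C8, which carries one hydrogen and the formal negative charge. C8 is attached to C3, and C3 is double bonded to C7. The ring in the middle of the drawing has five carbons. C7 carries a methyl group, whose carbon is C9, and H9 is one of the three hydrogens on that group.

We write out the reaction: `CC[C:2]#[N+:1][CH-:8][C:3]1=[C:7]([CH3:9])CCC1>>CC/[CH:2]=[N:1]/[CH:8]=[C:3]1/CCC[C:7]1=[CH2:9]`.

The step drawn here, read from left to right, is a [1,6] shift of hydrogen from a methyl group, cis to the dipole on the far carbon of the vinyl group, to the nitrile carbon of a C-vinyl nitrile ylide, giving a 2-azatriene.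

Reading across the arrow, the H9-C2 bond forms and the H9-C9 bond breaks. In the same step, C9-C7 rises to a double bond, C3-C8 rises to a double bond, C7-C3 drops to a single bond and N1-C2 drops from a triple to a double bond. On the right, C2 carries the former H9 and the ethyl group, and C7 now holds a methylene end.

So we have three questions on the board. How high is the saddle point that carries H9 across? How far does that height move when we change the level of theory and keep the structures? And where does the path end in energy?

We begin by agreeing on our terms: what follows is electronic energy at ωB97M-V/def2-TZVP on geometries from B3LYP-D3(BJ)/def2-SVP in the gas phase, with each barrier counted from the reactant at its lowest located minimum, wherever nothing else is named.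

For the passage of H9 from C9 to C2, the calculation finds a barrier that comes to 18.1 kcal/mol above the reactant at its lowest located minimum, in electronic energy at ωB97M-V/def2-TZVP//B3LYP-D3(BJ)/def2-SVP in the gas phase.

Now we line up the levels for this saddle point: keeping the structures of the saddle point and of the minima on both sides as B3LYP-D3(BJ)/def2-SVP gave them, the barrier in electronic energy above the reactant at its lowest located minimum in the gas phase is 15.1 kcal/mol at B3LYP-D3(BJ)/def2-SVP, 15.5 kcal/mol at B3LYP-D3(BJ)/6-31G(d), 17.4 kcal/mol at M06-2X/6-31G(d), 15.1 kcal/mol at PBE0-D3(BJ)/def2-TZVP and 18.1 kcal/mol at ωB97M-V/def2-TZVP.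

We can go through the shifts one at a time. With B3LYP-D3(BJ)/def2-SVP as the reference, B3LYP-D3(BJ)/6-31G(d)//B3LYP-D3(BJ)/def2-SVP moves the barrier, counted from the reactant at its lowest located minimum, by no more than 0.4 kcal/mol, in electronic energy in the gas phase: the two values count as about the same. Next on the board, with B3LYP-D3(BJ)/def2-SVP as the reference, M06-2X/6-31G(d)//B3LYP-D3(BJ)/def2-SVP gives a barrier, counted from the reactant at its lowest located minimum, that is 2.3 kcal/mol higher, in electronic energy in the gas phase. And for the third comparison, from B3LYP-D3(BJ)/def2-SVP to PBE0-D3(BJ)/def2-TZVP//B3LYP-D3(BJ)/def2-SVP the barrier, counted from the reactant at its lowest located minimum, moves by 0.0 kcal/mol: the two values count as about the same; both barriers are in electronic energy in the gas phase.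

That leaves the far end of the path, with the former H9 on C2.

The step shows a reaction energy that comes to -26.5 kcal/mol between the minima at the two ends of the path, in electronic energy at ωB97M-V/def2-TZVP//B3LYP-D3(BJ)/def2-SVP in the gas phase.

The path also shows a reaction energy that comes to -22.5 kcal/mol between the minima at the two ends of the path, in electronic energy at B3LYP-D3(BJ)/def2-SVP in the gas phase.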